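On seeing the structures, the mind goes to the two ends of one triple bond: `CCC(=O)c1cccc[c:9]1[N+:6]#[C-:1]>>CCC(=O)c1cccc[c:9]1[C:1]#[N:6]`. The step drawn here, read from left to right, is a rearrangement of an isocyanide to a nitrile. On the left the ring carbon C9 carries N6, and N6 is triply bonded to the terminal carbon C1, with the formal positive charge on N6 and the formal negative charge on C1. On the right C9 carries C1, and N6 stands at the end of the chain. The bond C9-N6 breaks and the bond C9-C1 forms, while N6 and C1 stay joined to each other on both sides. On the ring, the carbon next to C9 carries a propanoyl group, and neither its carbonyl group nor its ethyl chain belongs to the bonds that change.

The forecaster pictured C9 bridging N6 and C1 in a triangle at the transition state. It reasoned that the shift carries an energy cost because the migrating group must partly let go of N6 before it is bonded to C1. The forecaster judged that the propanoyl group should slightly stabilize negative charge gathering at C9. It thought an aryl group would migrate more readily than an alkyl group. The forecaster expected the barrier to come out somewhat below that of a simple alkyl isocyanide. For the geometry, the forecaster expected both partial bonds to C9 to be long and of similar length. It argued that the bond to N6 should be a little shorter than the bond to C1 because nitrogen is smaller. The forecaster concluded that two nearly balanced partial bonds should give a central transition state.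

The calculation now takes up these items in turn. Unless something else is named, an energy here is an electronic energy at ωB97X-D/def2-TZVP on geometries from B3LYP-D3(BJ)/def2-SVP in the gas phase, and a barrier is counted from the reactant at its lowest located minimum. How high is the climb? The calculation gives a 38.9 kcal/mol barrier in electronic energy above the reactant at its lowest located minimum at ωB97X-D/def2-TZVP//B3LYP-D3(BJ)/def2-SVP in the gas phase. The blind forecast of 35.0 kcal/mol for the barrier in electronic energy above the reactant at its lowest located minimum at ωB97X-D/def2-TZVP//B3LYP-D3(BJ)/def2-SVP in the gas phase lies 3.9 kcal/mol under the calculated value. For the balance of the whole step, the computed value is a reaction energy of -20.7 kcal/mol in electronic energy between the separate, relaxed molecules of the two sides at ωB97X-D/def2-TZVP//B3LYP-D3(BJ)/def2-SVP in the gas phase.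

What of the two distances that define the step? The breaking bond starts from a C9-N6 distance of 1.38 Å at the reactant end of the path. The optimised path then has a C9-N6 distance of 1.78 Å at the transition state. The forecast of 1.78 Å for C9-N6 is exactly the calculated value and counts as a hit. The forming bond ends the path with a C9-C1 distance of 1.44 Å at the product end of the path. On the way to that value the calculation has a C9-C1 distance of 1.64 Å at the transition state. The forecast of 1.85 Å for C9-C1 is 0.21 Å longer than the calculated value. The guess that C9-N6 would be shorter than C9-C1 at the transition state does not hold.

How far have the bonds come, and how are the charges placed? Bond orders are Wiberg bond orders in the IAO basis and charges are IAO charges, at B3LYP-D3(BJ)/def2-SVP. The two changing bonds appear as C9-C1 with a bond order of 0.68 at the transition state and C9-N6 with a bond order of 0.46. On nitrogen the calculation sets a charge of -0.10 e on N6 at the reactant end of the path beside a charge of -0.18 e on N6 at the transition state. For the migrating carbon, a charge of 0.09 e on C9 at the reactant end of the path stands beside a charge of 0.10 e on C9 at the transition state. The terminal carbon carries a charge of -0.07 e on C1 at the reactant end of the path and a charge of -0.06 e on C1 at the transition state. C9-C1 stands at 61% of its change in bond order, and C9-N6 stands at 58% of its change in bond order. On average the two forming and breaking bonds stand at 60% of their change in bond order, and the calculation adds a synchronicity of 0.98 at the transition state. Along the path the bonds change in one stage. On the character of this geometry, the blind forecast that the transition state would be central holds: the transition state is central.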